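Notes to self, for when I come back to this step. Look first at what sits on the reacting atoms in `c1cc[n:8]cc1.C=CC[CH2:2][Cl:4]>>C=CC[CH2:2][n+:8]1ccccc1.[Cl-:4]`. N8 is the ring nitrogen of `c1cc[n:8]cc1`: its two neighbours are ring carbons, each bearing a hydrogen, and the ring carries no substituent anywhere. C2 is the methylene end of `C=CC[CH2:2][Cl:4]`. It bears Cl4, two hydrogens and one further methylene, and that methylene links it to the terminal double bond. On the right, N8 carries the positive formal charge and a bond to C2, and Cl4 stands alone as chloride. The double bond is drawn unchanged on both sides. So N8-C2 forms and C2-Cl4 breaks, and two neutral molecules become a cation and an anion.

As drawn, from left to right, this step is a Menshutkin-type alkylation of an azine at nitrogen by an alkyl halide.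

From the structures one would expect N8 to approach C2 from the side opposite Cl4. The forecaster reasoned that the double bond stood too remote to help C2 with any partial positive charge. The ring nitrogen was expected to act as a nucleophile of moderate strength with an open lone pair. Chloride was expected to be a moderate leaving group that would push the barrier upward. The forecaster judged that the saddle point should resemble those of simple primary alkyl chlorides with the same nucleophile. The forecaster argued that the polar medium would stabilise the separating ions, and that the products should lie below the neutral partners.

Now the height of the saddle point, and what one means by it. What follows is electronic energy at ωB97M-V/def2-TZVP on geometries from B3LYP-D3(BJ)/ma-def2-SVP (with p functions on hydrogen) in a conductor-like polarizable continuum model of acetonitrile wherever nothing else is named, with each barrier counted from the separated molecules; the geometries were optimised in that medium too. For the saddle point between these partners, the calculation gives a barrier of 19.5 kcal/mol in electronic energy above the separated molecules at ωB97M-V/def2-TZVP//B3LYP-D3(BJ)/ma-def2-SVP (with p functions on hydrogen) in a conductor-like polarizable continuum model of acetonitrile. The blind forecast of 25.0 kcal/mol for the barrier in electronic energy above the separated molecules at ωB97M-V/def2-TZVP//B3LYP-D3(BJ)/ma-def2-SVP (with p functions on hydrogen) in a conductor-like polarizable continuum model of acetonitrile came out 5.5 kcal/mol too high.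

The separated molecules are one zero. The other is the minimum at the reactant end of the path, the complex of the two partners. Measured from that complex, the saddle point stands at a barrier of 21.9 kcal/mol in electronic energy above the complex of the two partners at ωB97M-V/def2-TZVP//B3LYP-D3(BJ)/ma-def2-SVP (with p functions on hydrogen) in a conductor-like polarizable continuum model of acetonitrile. The level that made the geometries offers its own comparison of the two zeros. Counted from the complex of the two partners the barrier in electronic energy at B3LYP-D3(BJ)/ma-def2-SVP (with p functions on hydrogen) in a conductor-like polarizable continuum model of acetonitrile is 2.9 kcal/mol higher than counted from the separated molecules. One caution: in a basis of this size each partner borrows the other's basis functions once the two are close, which lowers the complex and the transition state by a few kcal/mol against the separated molecules (basis-set superposition).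

Next, the same saddle point across levels of theory. Keeping the structures of the saddle point and of the minima on both sides as B3LYP-D3(BJ)/ma-def2-SVP (with p functions on hydrogen) gave them, the barrier in electronic energy above the separated molecules in a conductor-like polarizable continuum model of acetonitrile is 12.5 kcal/mol at B3LYP-D3(BJ)/ma-def2-SVP (with p functions on hydrogen), 20.8 kcal/mol at M06-2X/def2-TZVP, 18.3 kcal/mol at PBE0-D3(BJ)/def2-TZVP, 19.8 kcal/mol at ωB97X-D/def2-TZVP and 19.5 kcal/mol at ωB97M-V/def2-TZVP.

That leaves where the step leads. The path closes with a reaction energy in electronic energy between the minima at the two ends of the path at ωB97M-V/def2-TZVP//B3LYP-D3(BJ)/ma-def2-SVP (with p functions on hydrogen) in a conductor-like polarizable continuum model of acetonitrile that comes to -17.2 kcal/mol. The geometry's own level has a reaction energy in electronic energy between the minima at the two ends of the path at B3LYP-D3(BJ)/ma-def2-SVP (with p functions on hydrogen) in a conductor-like polarizable continuum model of acetonitrile that comes to -25.0 kcal/mol. The separate molecules have a reaction energy in electronic energy between the separate, relaxed molecules of the two sides at ωB97M-V/def2-TZVP//B3LYP-D3(BJ)/ma-def2-SVP (with p functions on hydrogen) in a conductor-like polarizable continuum model of acetonitrile that comes to -12.8 kcal/mol. The blind forecast of -6.0 kcal/mol for the reaction energy in electronic energy between the separate, relaxed molecules of the two sides at ωB97M-V/def2-TZVP//B3LYP-D3(BJ)/ma-def2-SVP (with p functions on hydrogen) in a conductor-like polarizable continuum model of acetonitrile came out 6.8 kcal/mol too high.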